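Which bonds have to be made and broken in `N#C[C:11]1=[C:8](C#N)[C@@H:4]2[CH2:5][CH2:2][C@H:1]1[CH:3]=[C:6]2c1cccnc1>>N#C[c:11]1[c:8](C#N)[cH:4][c:6](-c2cccnc2)[cH:3][cH:1]1.[CH2:5]=[CH2:2]`? Two bonds break, C4-C5 and C1-C2, and no new link joins atoms that are apart in the reactant. The step drawn here, read from left to right, is a retro-Diels-Alder loss of an alkene from a bicyclooctadiene to an arene.

What are you looking at on the left? You have one molecule with two bridgehead carbons, C1 and C4, each carrying one hydrogen. Three bridges of two carbons each span these bridgeheads. One bridge is C8 and C11, joined by a double bond, with a cyano group on each of the two carbons. Another bridge is C6 and C3, also joined by a double bond. C6 bears a pyridine ring, attached through the ring carbon next but one to the nitrogen, and C3 bears one hydrogen. The remaining bridge is C5 and C2, two methylene carbons joined by a single bond.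

Now trace the atoms C1, C11, C8, C4, C6 and C3 in that order. You have walked round a six-membered ring, drawn with two double bonds, and it carries every substituent of the molecule.

What becomes of the methylene bridge? C4-C5 and C1-C2 are the two bonds that tie it to the bridgeheads. Both are lost, C2-C5 rises to a double bond, and the two methylene carbons leave as ethene.

And the six-membered ring? C4-C8, C4-C6, C11-C1 and C1-C3, drawn single on the left, gain double-bond character. C8-C11 and C3-C6 are drawn double on the left and as bonds of the arene ring on the right.

What is new in the product? The benzene ring is new, with cyano groups on C8 and C11, the pyridine ring on C6, and one hydrogen each on C1, C3 and C4.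

In this class one molecule passes through the saddle point; level, geometries and harmonic frequencies: B3LYP-D3(BJ)/def2-SVP; an ideal gas, 298.15 K, 1 atm; barriers count from the reactant at its lowest located minimum. A Gibbs free energy of activation adds to the electronic barrier the changes in zero-point energy, thermal enthalpy and, times minus the temperature, entropy. 30.9 kcal/mol in electronic energy, 27.7 kcal/mol in free energy: a correction of -3.2 kcal/mol. By itself the entropy term is -0.6 kcal/mol: on one molecule's way to the saddle point, translation and nearly all rotation stay as they were. Over 113 counted reactions of the class: a median of -3.0 kcal/mol, -3.4 kcal/mol to -2.7 kcal/mol for four in five; here it lies inside that range. A margin of 0.4 kcal/mol around the electronic barrier less 3.0 kcal/mol took in at least four in five of these reactions: keep it for a further reaction. What the median correction gives here, 27.9 kcal/mol, misses the computed 27.7 kcal/mol by 0.2 kcal/mol: inside the margin.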